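Student: How does this ketene close up into a bicycle in one step, and where on the way does the energy peak?

Start with what the drawing tells you. The reactant is `C[C:1](C/[N:4]=[CH:6]\N)=[C:5]=O`. C1 is the terminal carbon of the ketene unit: it bears a methyl group, a methylene group, and the double bond to C5, which in turn carries the oxygen. The methylene group links C1 to the nitrogen N4. N4 is doubly bonded to C6, and C6 carries a hydrogen and an amino group. The product is `C[C:1]12C[N:4]1[CH:6](N)[C:5]2=O`. Two bonds form: C6-C5 closes a ring of four atoms that contains the carbonyl group, and C1-N4 closes a ring of three atoms through the methylene group. The two rings share the edge from C1 to N4. The bond C1-C5 drops to a single bond, and C6-N4 drops to a single bond as well. At the transition state the reacting atoms C1, N4, C6 and C5 form a ring of four atoms.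

What would one expect from the structures alone? The forecaster reasoned that C5 should be the natural site of attack on a ketene and that reaching it would demand no twisting of the ketene. It thought that the amino group would push electron density toward C6, so that C6 could approach C5 readily, but here it mistook C6 for the nucleophilic end, which in this amidine is N4. The forecaster judged that N4 would have the harder task, since C1 should have to pyramidalise while the tether closes the small ring. From this it expected C6-C5 to change before C1-N4, with the small ring closing beyond the saddle point, so that the path would run in two stages through one transition state. The forecaster argued that a product with two small fused rings should place the transition state late. It also expected the barrier to be high, because the reorganisation would be large and the electronic gain small.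

Now follow the computed path. Two conventions come before any number: unless something else is named, an energy here is an electronic energy at B3LYP-D3(BJ)/def2-SVP in the gas phase, and a barrier is counted from the minimum at the reactant end of the path, and bond orders are Wiberg bond orders in the IAO basis and charges are IAO charges.

Look at the two new bonds at the top of the profile: at 33% of the stretch of the path in which the bonds change the electronic energy at B3LYP-D3(BJ)/def2-SVP in the gas phase is 48.5 kcal/mol above the minimum at the reactant end of the path, with C6-C5 at 1.71 Å (bond order 0.65), C1-N4 at 2.10 Å (0.34). The climb to this point amounts to a barrier of 48.5 kcal/mol in electronic energy above the minimum at the reactant end of the path at B3LYP-D3(BJ)/def2-SVP in the gas phase. A single-point energy on the same geometry yields a barrier of 50.4 kcal/mol in electronic energy above the minimum at the reactant end of the path at ωB97M-V/def2-TZVP//B3LYP-D3(BJ)/def2-SVP in the gas phase. On the height, the blind forecast of 38.0 kcal/mol for the barrier in electronic energy above the minimum at the reactant end of the path at B3LYP-D3(BJ)/def2-SVP in the gas phase lies 10.5 kcal/mol under the calculated value.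

Where does this summit stand relative to the bond changes? The blind forecast that the transition state would be late does not hold: judged by how far the bond changes have come, the transition state is central.

Next, look beyond the summit, at the closure of the three-membered ring and at the energy there: at 75% of the stretch of the path in which the bonds change the electronic energy at B3LYP-D3(BJ)/def2-SVP in the gas phase is 36.8 kcal/mol above the minimum at the reactant end of the path, with C6-C5 at 1.52 Å (bond order 0.91), C1-N4 at 1.78 Å (0.70).

How is the path as a whole shaped? The blind forecast that the path would run in two stages does not hold: the path has a single stage.

That leaves the sequence of the two new bonds: the forecast that C6-C5 would change before C1-N4 along the path has the numbers leaning in its favour: they put C6-C5 ahead, though not by enough on every measure for a firm call.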